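`N[C:3](O)=[O:9].C=[C:2]=[CH:8]C`

Question: what does replacing the hydrogen on C8 of the allene by a methyl group do to the four-membered ring closure with the carbamic acid, and what differs at the two saddle points?

Read the structures as drawn. The methyl member is `N[C:3](O)=[O:9].C=[C:2]=[CH:8]C>>C=[C:2]1[C:3](N)(O)[O:9][CH:8]1C`, the hydrogen member `N[C:3](O)=[O:9].C=[C:2]=[CH2:8]>>C=[C:2]1[C:3](N)(O)[O:9][CH2:8]1`. In both, the carbonyl partner `N[C:3](O)=[O:9]` carries an amino group and a hydroxyl group on C3, and O9 is the doubly bonded oxygen. The allene partner is `C=[C:2]=[CH:8]C` in one case and `C=[C:2]=[CH2:8]` in the other. C2 is the central allene carbon, C8 a terminal one. Between reactants and product C2-C3 forms and C8-O9 forms, and the four reacting atoms make up a ring. The varied group stands directly on C8, an atom that receives a new bond to oxygen. It is next to C2.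

The forecaster reasoned that the two new bonds would form unevenly, with positive character building on C8. It reasoned that a methyl group there would stabilise this positive character, and that it would also hamper the approach of the oxygen. The forecaster judged the first effect to be the greater one. It expected only a small margin, because the charge on the terminal carbon should be partial.

Now the energies are needed, and the convention is this: unless something else is named, an energy here is an electronic energy at B3LYP-D3/TZVP in the gas phase, and a barrier is counted from the separate reactants, each as the data set optimised it on its own. The energies are the RGD1 data set's own, at B3LYP-D3/TZVP; the set assigned each saddle point to its reaction with a trained classifier and reports no path followed from any of them at a DFT level; bond orders and charges are ours, at B3LYP-D3(BJ)/def2-SVP on the data set's geometries. For the effect of the one change the calculation gives a plain answer: the barrier in electronic energy at B3LYP-D3/TZVP in the gas phase (above the separate reactants, each as the data set optimised it on its own) of the methyl member lies 4.4 kcal/mol below that of the hydrogen member. On which member lies where: the blind forecast that the methyl member would have the lower barrier holds: the barrier in electronic energy at B3LYP-D3/TZVP in the gas phase (above the separate reactants, each as the data set optimised it on its own) for the hydrogen member, 59.5 kcal/mol, is higher than that for the methyl member, 55.1 kcal/mol. On the size of the gap: the blind forecast of 1.5 kcal/mol for the gap by which the methyl member would lie below the other, both barriers taken in electronic energy at B3LYP-D3/TZVP in the gas phase (above the separate reactants, each as the data set optimised it on its own), came out 2.9 kcal/mol too small.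

Next come the two saddle points. A word on terms: by bond order is meant the Wiberg bond order in the IAO basis, by charge the IAO charge, at B3LYP-D3(BJ)/def2-SVP on the data set's geometries. On their position, the transition state is early in both members. The group stands on C8. The bond to ask about here is C8-O9, and the calculation finds that the share of its change in bond order that O9-C8 has made at the transition state of the hydrogen member, 52%, is larger than the share of its change in bond order that C8-O9 has made at the transition state of the methyl member, 37%. The other new bond is C2-C3, and there the share of its change in bond order that C2-C3 has made at the transition state of the methyl member, 38%, is larger than the share of its change in bond order that C3-C2 has made at the transition state of the hydrogen member, 22%.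

The charges on the reacting atoms are taken in the same way, beginning at the substituted carbon. According to the calculation, the charge on C8 at the transition state of the hydrogen member, -0.05 e, is more negative than that at the transition state of the methyl member, 0.10 e. For its oxygen partner, the charge on O9 at the transition state of the methyl member, -0.61 e, is more negative than that at the transition state of the hydrogen member, -0.52 e. At the carbonyl carbon, the charge on C3 at the transition state of the methyl member, 0.60 e, is more negative than that at the transition state of the hydrogen member, 0.63 e. At the central allene carbon, the charge on C2 at the transition state of the hydrogen member, -0.32 e, is more negative than that at the transition state of the methyl member, -0.21 e.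

For the product side the calculation finds that the reaction energy in electronic energy at B3LYP-D3/TZVP in the gas phase (between the molecules of the two sides, each as the data set optimised it on its own) for the hydrogen member, 7.5 kcal/mol, is higher than that for the methyl member, 4.4 kcal/mol.

Which charge goes with the barrier in this pair?

In this pair the lower barrier in electronic energy at B3LYP-D3/TZVP in the gas phase goes with the less negative charge on C2 at the transition state.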